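Which carbon of `O=C/[CH:7]=[CH:9]/C(F)(F)F` does the methylene end of the diene `[CH2:8]=[CH:6]/[CH:4]=[CH:2]/C` bond to? I want that settled first, and then the endo or exo question on top of it.

Look at the atoms. In the diene, C8 is the methylene end and C2 is the other end, the carbon that carries the methyl group; C4 and C6 lie between them. In the other partner, C7 carries the aldehyde group and C9 carries the trifluoromethyl group.

Whichever way round the partners meet, two new carbon-carbon bonds form and a six-membered ring closes. C6-C4 rises to a double bond, C8-C6 and C4-C2 drop to single bonds, and the double bond of the other partner drops to a single bond.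

The ortho orientation, in its endo form, is `C/[CH:2]=[CH:4]/[CH:6]=[CH2:8].O=C/[CH:7]=[CH:9]/C(F)(F)F>>C[C@@H:2]1[CH:4]=[CH:6][CH2:8][C@@H:9](C(F)(F)F)[C@@H:7]1C=O`. Here C8-C9 and C2-C7 are the new bonds, and the ring carbon with the aldehyde group ends up bonded to the ring carbon with the methyl group. The meta orientation, again in its endo form, is `C/[CH:2]=[CH:4]/[CH:6]=[CH2:8].O=C/[CH:7]=[CH:9]/C(F)(F)F>>C[C@H:2]1[CH:4]=[CH:6][CH2:8][C@@H:7](C=O)[C@@H:9]1C(F)(F)F`. Here C8-C7 and C2-C9 are the new bonds, and the ring carbon with the trifluoromethyl group ends up bonded to the ring carbon with the methyl group.

Each orientation has an endo and an exo form, with the same bonds under two names. That gives four paths: endo ortho to `C[C@@H]1C=CC[C@@H](C(F)(F)F)[C@@H]1C=O`, endo meta to `C[C@H]1C=CC[C@@H](C=O)[C@@H]1C(F)(F)F`, exo meta to `C[C@@H]1C=CC[C@@H](C=O)[C@@H]1C(F)(F)F` and exo ortho to `C[C@H]1C=CC[C@@H](C(F)(F)F)[C@@H]1C=O`. All four transition states have the aldehyde carbonyl group s-cis to the reacting C7-C9 double bond, and each has a ring of six reacting atoms.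

Three things stay open. How far has each new bond come at its transition state? How high is each barrier from the common starting point? Can the numbers separate the four paths?

For how far the bonds have come, the bond orders are of Wiberg's kind, in the IAO basis and the charges are IAO charges, at B3LYP-D3(BJ)/def2-SVP. Barriers are counted from the separated molecules; unless something else is named they are given in electronic energy, in the gas phase, at ωB97M-V/def2-TZVP//B3LYP-D3(BJ)/def2-SVP.

Take the endo ortho path. There C8-C9 has made 43% of its change in bond order at the transition state of the endo ortho path, and C2-C7 has made 20% of its change in bond order. For this ring closure the calculation comes to a barrier on the endo ortho path of 12.5 kcal/mol in electronic energy above the separated molecules at ωB97M-V/def2-TZVP//B3LYP-D3(BJ)/def2-SVP in the gas phase.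

Now the meta bonds in their endo form. In this case C8-C7 has made 28% of its change in bond order at the transition state of the endo meta path, and C2-C9 has made 39% of its change in bond order. The climb comes out as a barrier on the endo meta path of 15.1 kcal/mol in electronic energy above the separated molecules at ωB97M-V/def2-TZVP//B3LYP-D3(BJ)/def2-SVP in the gas phase.

The exo form of the meta bonds is next. Here C8-C7 has made 29% of its change in bond order at the transition state of the exo meta path, and C2-C9 has made 42% of its change in bond order. This transition state stands at a barrier on the exo meta path of 14.5 kcal/mol in electronic energy above the separated molecules at ωB97M-V/def2-TZVP//B3LYP-D3(BJ)/def2-SVP in the gas phase.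

Back to the ortho bonds, in their exo form. On this path C8-C9 has made 45% of its change in bond order at the transition state of the exo ortho path, and C2-C7 has made 21% of its change in bond order. The computed climb is a barrier on the exo ortho path of 13.5 kcal/mol in electronic energy above the separated molecules at ωB97M-V/def2-TZVP//B3LYP-D3(BJ)/def2-SVP in the gas phase.

Now set the paths side by side. For the two ortho forms, the barrier in electronic energy above the separated molecules at ωB97M-V/def2-TZVP//B3LYP-D3(BJ)/def2-SVP in the gas phase of the exo ortho path and that of the endo ortho path lie 1.0 kcal/mol apart, which counts as about the same. The endo ortho path and the exo ortho path lie too close to name a winner. For the two meta forms, the barrier in electronic energy above the separated molecules at ωB97M-V/def2-TZVP//B3LYP-D3(BJ)/def2-SVP in the gas phase on the endo meta path, 15.1 kcal/mol, and that on the exo meta path, 14.5 kcal/mol, are about the same.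

Crossing between the orientations, from the endo ortho path to the endo meta path the barrier in electronic energy above the separated molecules at ωB97M-V/def2-TZVP//B3LYP-D3(BJ)/def2-SVP in the gas phase goes up by 2.6 kcal/mol, from 12.5 kcal/mol to 15.1 kcal/mol. From the endo ortho path to the exo meta path the barrier in electronic energy above the separated molecules at ωB97M-V/def2-TZVP//B3LYP-D3(BJ)/def2-SVP in the gas phase goes up by 2.0 kcal/mol, from 12.5 kcal/mol to 14.5 kcal/mol. The barrier in electronic energy above the separated molecules at ωB97M-V/def2-TZVP//B3LYP-D3(BJ)/def2-SVP in the gas phase on the exo ortho path, 13.5 kcal/mol, is lower than that on the endo meta path, 15.1 kcal/mol. Over the four paths the calculation has a range of 2.6 kcal/mol between the lowest and the highest value of the barrier in electronic energy above the separated molecules at ωB97M-V/def2-TZVP//B3LYP-D3(BJ)/def2-SVP in the gas phase in the series.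

Back at the ortho transition states, which of the two new bonds has come further? At the transition state of the endo ortho path, C2-C7 is less advanced than C8-C9. C8-C9 is further along than C2-C7 at the transition state of the exo ortho path.

And where on the way from the partners to the ring do these transition states stand? The transition state is early in all four paths.

Last, the products against the starting molecules. In rising order of the reaction energy in electronic energy between the separate, relaxed molecules of the two sides at ωB97M-V/def2-TZVP//B3LYP-D3(BJ)/def2-SVP in the gas phase: the exo ortho path, -47.0 kcal/mol, and the endo meta path, -46.6 kcal/mol, and the exo meta path, -46.3 kcal/mol, and the endo ortho path, -46.2 kcal/mol, about the same.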